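`Fc1ccc(-c2cc[n:5]cc2)cc1.[CH2:6]1[O:4][O:9]1`

Start with what sits around the reacting atoms: on one side a bare ring nitrogen, N5, with a ring carbon to either side of it and nothing else attached; on the other an oxygen, O4, bonded to a second oxygen, O9, and to a methylene carbon, C6. The full drawing is `Fc1ccc(-c2cc[n:5]cc2)cc1.[CH2:6]1[O:4][O:9]1>>Fc1ccc(-c2cc[n+:5]([O-:4])cc2)cc1.[CH2:6]=[O:9]`. As drawn, from left to right, this step is an oxidation of a pyridine at nitrogen to its N-oxide by a dioxirane.

The pyridine `Fc1ccc(-c2ccncc2)cc1` is a six-membered ring of one nitrogen and five carbons. The ring carbon opposite the nitrogen carries a fluorophenyl group, a benzene ring with its fluorine on the carbon opposite that link. The dioxirane `C1OO1` is a three-membered ring of one carbon and two oxygens, and the carbon bears two hydrogens.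

Two molecules stand on the product side as well. One is `[O-:4][n+:5]1ccc(-c2ccc(F)cc2)cc1`, in which N5 has three neighbours: its two ring carbons and O4. N5 carries a formal positive charge and O4 a formal negative charge, on neighbouring atoms, and the molecule is neutral overall. O4 has N5 as its one partner. The other product is formaldehyde, `[CH2:6]=[O:9]`, built from C6, O9 and the two hydrogens on C6.

N5-O4 is the new bond. O4-O9 breaks, and O4-C6 breaks as well. O4 passes from the three-membered ring to N5. O9-C6 rises to a double bond.

Electronic energies in the gas phase are used throughout; reaction energies are differences between the separate, relaxed molecules of the two sides; both levels are run on one set of geometries, from B3LYP-D3(BJ)/def2-SVP. The reaction energy of this step is -34.7 kcal/mol at B3LYP-D3(BJ)/def2-SVP, -27.0 kcal/mol at ωB97M-V/def2-TZVP: the reaction energy shifts by +7.7 kcal/mol. Within the class, over 36 counted steps, the median shift is +6.8 kcal/mol, with eight of ten between +6.2 kcal/mol and +7.7 kcal/mol; among those counted, this step lies at the upper end of that span. For a further step in this class, its reaction energy at B3LYP-D3(BJ)/def2-SVP plus 6.8 kcal/mol stands for the one at ωB97M-V/def2-TZVP, usually to within 0.9 kcal/mol, as far as that span reaches from the median; it is the shift's spread that the margin measures: how near either level comes to the true value is another matter. Applied to this step, the rule turns -34.7 kcal/mol into -27.9 kcal/mol (plus 6.8 kcal/mol); the value computed at ωB97M-V/def2-TZVP is -27.0 kcal/mol, 0.9 kcal/mol away, inside the margin; if the 6.8 kcal/mol is left out, the gap comes to 7.7 kcal/mol.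

How often such an estimate holds was counted on some computed cases of the class; for further cases it may hold less often.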